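In `C1COC(C[C:8]#[CH:4])O1` the reacting end is a terminal alkyne: C4 carries one hydrogen, and C8 carries a methylene group. That methylene group leads on to a five-membered ring holding two oxygens. In `C[S:7][OH:2]`, S7 carries a methyl group and O2, and O2 carries H2.

What becomes of these atoms? The reaction as drawn is `C1COC(C[C:8]#[CH:4])O1.C[S:7][OH:2]>>C[S@@:7](/[CH:4]=[CH:8]/CC1OCCO1)=[O:2]`. Two bonds form, C8-H2 and C4-S7, and one breaks, O2-H2. The bond C8-C4 is triple in `[CH:4]#[C:8]CC1OCCO1` and double in `C[S@:7](=[O:2])/[CH:4]=[CH:8]/CC1OCCO1`, and the bond S7-O2 goes from single to double as drawn. In the product, S7 carries the methyl group, C4 and O2, while the former H2 stands on C8. As drawn, from left to right, this step is a syn addition of a sulfenic acid to an alkyne over five centres, giving the vinyl sulfoxide.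

At which level was the saddle point found? The saddle point and the minima on both sides were optimised at B3LYP-D3(BJ)/def2-SVP in gas phase, and each further level is a single point on those geometries. Energies are given in electronic energy at B3LYP-D3(BJ)/def2-SVP in the gas phase and a barrier is counted from the separated molecules, unless something else is named.

What does each further level do to the barrier of this step? The first to take up is B3LYP/6-31G(d). In the calculation, set against B3LYP-D3(BJ)/def2-SVP, B3LYP/6-31G(d)//B3LYP-D3(BJ)/def2-SVP raises the barrier, counted from the separated molecules, by 7.6 kcal/mol; both barriers are in electronic energy in the gas phase. The next is ωB97X-D/def2-SVP. Here, set against B3LYP-D3(BJ)/def2-SVP, ωB97X-D/def2-SVP//B3LYP-D3(BJ)/def2-SVP raises the barrier, counted from the separated molecules, by 4.9 kcal/mol; both barriers are in electronic energy in the gas phase. That leaves ωB97X-D/def2-TZVP. For this one, set against B3LYP-D3(BJ)/def2-SVP, ωB97X-D/def2-TZVP//B3LYP-D3(BJ)/def2-SVP raises the barrier, counted from the separated molecules, by 7.1 kcal/mol; both barriers are in electronic energy in the gas phase.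

How high is the barrier itself at each of these levels? The order stays the same, with the level of the geometries at its head. As computed, on the geometries optimised at B3LYP-D3(BJ)/def2-SVP, the saddle point's and those of the minima on both sides, the barrier in electronic energy above the separated molecules in the gas phase comes to 6.9 kcal/mol at B3LYP-D3(BJ)/def2-SVP, 14.5 kcal/mol at B3LYP/6-31G(d), 11.8 kcal/mol at ωB97X-D/def2-SVP and 14.0 kcal/mol at ωB97X-D/def2-TZVP.

What reaction energy goes with each level? The calculation gives a -27.4 kcal/mol reaction energy at B3LYP-D3(BJ)/def2-SVP in the gas phase, in electronic energy, between the separate, relaxed molecules of the two sides. Next in the same order stands a -25.3 kcal/mol reaction energy at B3LYP/6-31G(d)//B3LYP-D3(BJ)/def2-SVP in the gas phase, in electronic energy, between the separate, relaxed molecules of the two sides. The third entry is a -26.3 kcal/mol reaction energy at ωB97X-D/def2-SVP//B3LYP-D3(BJ)/def2-SVP in the gas phase, in electronic energy, between the separate, relaxed molecules of the two sides. The step closes the series with a -32.9 kcal/mol reaction energy at ωB97X-D/def2-TZVP//B3LYP-D3(BJ)/def2-SVP in the gas phase, in electronic energy, between the separate, relaxed molecules of the two sides.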